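`CCOC(=O)[C:1]1=[CH:8][CH:2]=[CH:9][C@@:6]1(C)[C:5](=O)OC`

Study notes, starting from the groups on C6 and C1 as drawn: `CCOC(=O)[C:1]1=[CH:8][CH:2]=[CH:9][C@@:6]1(C)[C:5](=O)OC>>CCOC(=O)[C@:1]1([C:5](=O)OC)[CH:8]=[CH:2][CH:9]=[C:6]1C`.

As drawn, from left to right, this step is a [1,5]-sigmatropic shift of an acyl group around a cyclopentadiene ring.

The reactant is a cyclopentadiene, a five-membered carbon ring that runs C1, C8, C2, C9, C6 and closes from C6 back to C1. Its two ring double bonds are drawn at C1-C8 and C2-C9. C6 is the saturated ring carbon, a stereocentre with four carbon neighbours: C1, C9, a methyl group and C5. C5 is the carbonyl carbon of a methyl ester, which makes the acyl group here a methoxycarbonyl group, attached to the ring through C5 alone. C1, directly bonded to C6, is an alkene carbon of the ring and carries an ethyl ester through that ester's unlabelled carbonyl carbon. C8, C2 and C9 each carry one hydrogen and nothing else outside the ring.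

Counting the changes: one bond forms, one bond breaks, and four ring bonds change order. C5-C6 breaks and C5-C1 forms, with C5 keeping its carbonyl oxygen and its methoxy group. Around the ring, C1-C8 drops to a single bond, C2-C9 drops to a single bond, C8-C2 rises to a double bond and C6-C9 rises to a double bond.

New in the product `CCOC(=O)[C@:1]1([C:5](=O)OC)[CH:8]=[CH:2][CH:9]=[C:6]1C`: C1 is now the saturated ring carbon, a stereocentre bearing the ethyl ester and the methyl ester, and C6 is an alkene carbon of the ring bearing the methyl group as its one substituent.

B3LYP-D3(BJ)/def2-SVP, gas phase, for energies, geometries and harmonic frequencies alike; in this class one molecule passes through the saddle point, and both barriers count from the reactant at its lowest located minimum.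

Vibrations keep half a quantum each even at absolute zero: the zero-point energy; its change on the way to the saddle point goes into the barrier.

The barrier goes from 33.6 kcal/mol in electronic energy to 32.0 kcal/mol with zero-point energy: by -1.6 kcal/mol.

Over 145 counted reactions of the class: a median of -1.0 kcal/mol, -1.5 kcal/mol to -0.8 kcal/mol for four in five.

Taking 1.0 kcal/mol off the electronic barrier of each of these reactions gave the one with zero-point energy to within 0.5 kcal/mol in at least four cases in five: the margin to keep.

Here: 32.6 kcal/mol with the median correction, 32.0 kcal/mol by the calculation: 0.6 kcal/mol apart, outside the margin.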